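Let us begin with what the forecaster could see: the structures, the bonds that change, the level, the medium and the question. It saw no number of the calculation, neither an energy nor a distance. We put the same reaction on the board: `c12cccc([C@@H](C)NC(=O)c3cc(cc[c:1]3[CH:4]=[CH2:5])N)c2cccc1.C[CH:2]C>>c1c2c(cccc2ccc1)[C@H](NC(c1[c:1]([CH:4][CH2:5][CH:2](C)C)ccc(c1)N)=O)C`. The drawing shows an addition of a carbon radical to the unsubstituted end of a vinyl arene.

We read the drawing together. In the substrate, C1 is the ring carbon that carries the vinyl group, whose carbons are C4 and C5, and C5 is the methylene end. The isopropyl radical has its unpaired electron on C2, between two methyl groups. One bond forms, C5-C2.

The forecaster expected a clearly exothermic step. It reasoned that such a step should have an early transition state with a long forming bond. The forecaster judged the isopropyl radical nucleophilic, so it expected the para amino group to weaken the polar help slightly. It expected the ortho amide carbonyl to offset this to some extent. The forecaster thought that the amide might also twist the vinyl group partly out of the ring plane and reduce the benzylic stabilisation. It assumed some further cost from the two methyl groups on C2. The forecaster reasoned that dispersion contacts between the two partners would bring no lowering of the barrier. It then guessed a value for the barrier and a length for the forming bond at the transition state.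

Now we open the calculation. Behind geometries and energies stands a neural network potential named OrbMol v2. Values are gas-phase electronic energy, measured from the partners' complex.

The climb comes out as a 5.6 kcal/mol barrier. The blind forecast of 6.5 kcal/mol for the barrier was 0.9 kcal/mol too high. For the step as a whole we write down a reaction energy of -29.0 kcal/mol, between the path's two minima. The barrier is counted from a single arrangement and conformer of the partners, and a lower one may exist.

Now the geometry, one bond at a time, with the pictures side by side. The vinyl bond of the substrate shows a C5-C4 separation of 1.33 Å at the reactant end of the path, a C5-C4 distance of 1.35 Å at the transition state and a C5-C4 distance of 1.49 Å at the end of the path. The bond that ties the vinyl group to the ring gives C4-C1 measuring 1.47 Å at the reactant end, a C4-C1 distance of 1.46 Å in the transition state and a C4-C1 distance of 1.41 Å at the product end.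

Then comes the new bond, C5-C2. The structures show a C5-C2 separation of 1.55 Å at the end of the path and a C5-C2 distance of 2.32 Å in the transition structure. The guess of 2.32 Å for C5-C2 came out right to the printed digit. The potential approximates ωB97M-V in def2-TZVPD.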